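`O=c1o[cH:3][cH:9][cH:7][c:1]1C(F)(F)F.CO[C:2]#[CH:8]>>CO[C:2]1=[CH:8][C@H:3]2OC(=O)[C@:1]1(C(F)(F)F)[CH:7]=[CH:9]2`

`O=c1o[cH:3][cH:9][cH:7][c:1]1C(F)(F)F.[CH:2]#[CH:8]>>O=C1O[C@H:3]2[CH:9]=[CH:7][C@:1]1(C(F)(F)F)[CH:2]=[CH:8]2`

Taken from left to right as drawn, the one reaction is a Diels-Alder reaction of a 2-pyrone with an alkyne and so is the other.

The methoxy member carries a methoxy group on C2 of the alkyne where the hydrogen member carries a hydrogen atom, and that is the one change between the two reactions. On the left-hand side of each stand two molecules. One is the pyrone, a six-membered ring of the ring oxygen, the carbonyl carbon, C1, C7, C9 and C3, with a trifluoromethyl group on C1. The other is the alkyne, whose C8 bears a hydrogen atom. On the right-hand side of each stands one bicyclic molecule. Its new bonds are C1-C2 and C3-C8, which join the two alkyne carbons to the ring carbon bonded to the carbonyl carbon and the ring carbon bonded to the ring oxygen. As drawn, no bond breaks outright. C2-C8 drops from a triple to a double bond, C1-C7 and C9-C3 drop to single bonds, and C7-C9 rises to a double bond. C1 and C3 are now bridgeheads, linked by three two-atom bridges: C7 and C9, C2 and C8, and the carbonyl carbon and the oxygen. The changed group sits on C2 on both sides, directly on an atom of the new bond C1-C2, and it is one atom away from C8, the alkyne end of the new bond C3-C8.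

Lower means further towards the negative; at 1.0 kcal/mol or less apart, two reaction energies are too close to call; for both members the reaction energy is taken between the separate, relaxed molecules of the two sides, right-hand side less left-hand side; neither the level nor the medium changes: each number is a reaction energy at B3LYP-D3(BJ)/def2-SVP in the gas phase; the four numbers rest on the structures optimised at B3LYP-D3(BJ)/def2-SVP, on which the harmonic frequencies are computed at the same level; in the free energies the temperature is 298.15 K and each molecule is an ideal gas at 1 atm; a product that is one molecule has less free motion than the two reactants had, and only the free energy counts that loss of entropy.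

Taken in electronic energy, the reaction energy is -46.2 kcal/mol in the methoxy member's case and -38.8 kcal/mol in the hydrogen member's; the difference comes to 7.4 kcal/mol, and the lower value belongs to the methoxy member.

In free energy the methoxy member shows a reaction energy of -27.5 kcal/mol, the hydrogen member one of -22.6 kcal/mol, so that the methoxy member lies 4.9 kcal/mol lower.

Run the hydrogen member's reaction forwards and the methoxy member's backwards, on paper: the energy of that exchange is the hydrogen member's reaction energy less the methoxy member's.

Between electronic energy and free energy the shifts in reaction energy are +18.7 kcal/mol for the methoxy member, +16.2 kcal/mol for the hydrogen member; with its sign, the difference is +7.4 kcal/mol before and +4.9 kcal/mol after the change, 2.5 kcal/mol apart.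

Within the class (533 counted pairs from 315 reactions), a pair's difference changes by a median of 0.6 kcal/mol, against 17.9 kcal/mol for a reaction energy alone, both as sizes; in eight pairs out of ten the change is 1.9 kcal/mol or less; a lower member can be named in electronic energy in 414 pairs: in free energy the same member is lower in 359, the other in 2, and the call is too close in 53; that count includes this pair.

If a further pair from the class is to be judged, no correction is applied: the difference in electronic energy is taken over in free energy, and eight times out of ten that misses by 1.9 kcal/mol or less; in 359 of the 414 ranked pairs the lower member stays the same; the 0.6 kcal/mol of a difference compares with 17.9 kcal/mol for a reaction energy on its own: at least double; whether the harmonic treatment is right in itself, these counts do not say.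

Held against that rule, this pair's difference changes by 2.5 kcal/mol, outside the rule's 1.9 kcal/mol; and the methoxy member keeps the lower reaction energy from electronic energy to free energy.

How often such an estimate holds was counted on some computed cases of the class; for further cases it may hold less often.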